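What exactly is meant by the barrier of this step, and how high is it?

Look at the drawing first, `CO[C:7]1=[C:1]([Si](C)(C)C)[CH2:8][N:2]=[N:9][CH2:6]1>>CO[C:7]([C:1]([Si](C)(C)C)=[CH2:8])=[CH2:6].[N:2]#[N:9]`, and note which groups sit where. The reactant is a six-membered ring. A methoxy group stands on C7 and a trimethylsilyl group on C1, and these two carbons share the ring's carbon-carbon double bond. C8 hangs on C1 and C6 hangs on C7. Both are methylene carbons, and they carry the nitrogens: C8 is bonded to N2 and C6 to N9. Read across the arrow. C8-N2 and C6-N9 break, C8-C1 and C7-C6 rise to double bonds, N2-N9 rises to a triple bond, and C1-C7 drops to a single bond. N2 and N9 leave as one small molecule. The step drawn here, read from left to right, is a retro-Diels-Alder loss of dinitrogen from a 3,6-dihydropyridazine to a diene.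

Before any number, ask what the structures alone suggest. From them one would expect a single pericyclic event, with both carbon-nitrogen bonds stretching in one cyclic transition state. The forecaster reasoned that the leaving dinitrogen was so stable that the saddle point would come early. It expected the loss to need only gentle warming. It reasoned that the energy released would come mainly from the dinitrogen formed. It expected a step running strongly downhill.

Now to your word. One saddle point can be quoted as several numbers, all of them correct, so a barrier needs its convention stated. For everything below, barriers are counted from the reactant at its lowest located minimum; unless something else is named they are given in electronic energy, in the gas phase, at ωB97M-V/def2-TZVP//B3LYP-D3(BJ)/def2-SVP. How high, then? Counted this way, the step has a barrier in electronic energy above the reactant at its lowest located minimum at ωB97M-V/def2-TZVP//B3LYP-D3(BJ)/def2-SVP in the gas phase that comes to 12.6 kcal/mol. The blind forecast of 27.0 kcal/mol for the barrier in electronic energy above the reactant at its lowest located minimum at ωB97M-V/def2-TZVP//B3LYP-D3(BJ)/def2-SVP in the gas phase was 14.4 kcal/mol too high.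

Where does the count start? A path has a starting point of its own, and from there the calculation arrives at a barrier in electronic energy above the minimum at the reactant end of the path at ωB97M-V/def2-TZVP//B3LYP-D3(BJ)/def2-SVP in the gas phase that comes to 12.6 kcal/mol.

The method is the next thing to vary. Keeping the structures of the saddle point and of the minima on both sides as B3LYP-D3(BJ)/def2-SVP gave them, the barrier in electronic energy above the reactant at its lowest located minimum in the gas phase is 9.2 kcal/mol at B3LYP-D3(BJ)/def2-SVP, 8.8 kcal/mol at B3LYP/6-31G(d), 13.0 kcal/mol at PBE0-D3(BJ)/def2-SVP, 14.9 kcal/mol at ωB97X-D/def2-SVP and 12.6 kcal/mol at ωB97M-V/def2-TZVP. Take the shifts one at a time, beginning here: in electronic energy in the gas phase, the change from B3LYP-D3(BJ)/def2-SVP to B3LYP/6-31G(d)//B3LYP-D3(BJ)/def2-SVP moves the barrier, counted from the reactant at its lowest located minimum, by 0.4 kcal/mol, which counts as about the same. Next, in electronic energy in the gas phase, the change from B3LYP-D3(BJ)/def2-SVP to PBE0-D3(BJ)/def2-SVP//B3LYP-D3(BJ)/def2-SVP raises the barrier, counted from the reactant at its lowest located minimum, by 3.8 kcal/mol. And lastly, in electronic energy in the gas phase, the change from B3LYP-D3(BJ)/def2-SVP to ωB97X-D/def2-SVP//B3LYP-D3(BJ)/def2-SVP raises the barrier, counted from the reactant at its lowest located minimum, by 5.7 kcal/mol.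

Where does the step lead? The path has a -35.0 kcal/mol reaction energy in electronic energy between the minima at the two ends of the path at B3LYP-D3(BJ)/def2-SVP in the gas phase. It also has a -39.5 kcal/mol reaction energy in electronic energy between the minima at the two ends of the path at ωB97M-V/def2-TZVP//B3LYP-D3(BJ)/def2-SVP in the gas phase. The two sides show a -37.7 kcal/mol reaction energy in electronic energy between the separate, relaxed molecules of the two sides at ωB97M-V/def2-TZVP//B3LYP-D3(BJ)/def2-SVP in the gas phase. The blind forecast of -45.0 kcal/mol for the reaction energy in electronic energy between the separate, relaxed molecules of the two sides at ωB97M-V/def2-TZVP//B3LYP-D3(BJ)/def2-SVP in the gas phase was 7.3 kcal/mol too low.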